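The reactant `C[C:4](=O)[C@@:7](N)(O)/[N:5]=[NH+:2]\[NH-:3]` carries four groups around one crowded centre of interest, the tetrahedral carbon C7. As drawn, C7 bears an amino group, a hydroxyl group, the acetyl carbon C4 and the nitrogen N5. C4 itself holds a methyl group and a carbonyl oxygen. N5 opens a chain of three nitrogen atoms: it is drawn with a double bond to N2, which carries a hydrogen and a formal positive charge, and N2 is joined to the terminal N3, which carries a hydrogen and a formal negative charge. The product `C[C:4](=O)[NH:3][NH:2]/[N:5]=[C:7](\N)O` keeps every atom but places the acetyl group elsewhere. In it C4 is attached to N3, and C7 is left with three neighbours only: the amino group, the hydroxyl group and N5.

Reading one drawing against the other gives the list of changes. N3-C4 forms. C7-C4 breaks. C7-N5 rises to a double bond, and N2-N5 drops to a single bond. The formal charges on N2 and N3 are gone in the product. The acetyl group thus travels from one end of the chain C7, N5, N2, N3 to the other, and the atoms C4, C7, N5, N2 and N3 make up the ring of five atoms that the transition state closes.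

Three things remain open. Where do the atoms C4, C7 and N3 stand at the start of the stretch in which the bonds change, and what is the energy there? Where on that stretch does the transition state lie, and how high is it? In how many stages does the acetyl group move?

Two conventions are needed for the answers: bond orders are Wiberg bond orders in the IAO basis and charges are IAO charges, and the level is B3LYP-D3(BJ)/def2-SVP in the gas phase and the energies are given in electronic energy, unless something else is named; a barrier is counted from the minimum at the reactant end of the path.

The place to look at the reactant end is the acetyl carbon, with its old partner on one side and the terminal nitrogen on the other. In the calculation, at 1% of the stretch of the path in which the bonds change the electronic energy at B3LYP-D3(BJ)/def2-SVP in the gas phase is 6.4 kcal/mol above the minimum at the reactant end of the path, with N3-C4 at 2.28 Å (bond order 0.12), C7-C4 at 1.61 Å (0.84).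

The next matter is the top of the profile. Along the computed path, the transition state lies at 42% of the stretch of the path in which the bonds change, and judged by how far the bond changes have come, the transition state is central. For the two bonds at the acetyl carbon, N3-C4 is half changed at 41% of the stretch of the path in which the bonds change, and C7-C4 is half changed at 41% of that stretch. As for the form of the profile, the path has a single stage.

The height of the saddle point comes out as a barrier in electronic energy above the minimum at the reactant end of the path at B3LYP-D3(BJ)/def2-SVP in the gas phase that comes to 26.0 kcal/mol. A single-point energy on the same geometries yields a barrier in electronic energy above the minimum at the reactant end of the path at ωB97M-V/def2-TZVP//B3LYP-D3(BJ)/def2-SVP in the gas phase that comes to 30.2 kcal/mol.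

What remains is a look at the same two distances around C4 on the product side of the saddle point, where at 49% of the stretch of the path in which the bonds change the electronic energy at B3LYP-D3(BJ)/def2-SVP in the gas phase is 24.0 kcal/mol above the minimum at the reactant end of the path, with N3-C4 at 1.72 Å (bond order 0.69), C7-C4 at 2.11 Å (0.28).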